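Let us begin with what the forecaster could see, and what it could not. It had the two drawn structures, the list of bonds that change, the method and the question. It had no number of the calculation. You are in the same position for a moment, so look at the structures with me.

The reactant is `N([N:1]=[CH2:7])[CH3:3]` and the product is `[NH+]([NH:1][CH2-:7])=[CH2:3]`. What has to happen? A hydrogen leaves the methyl carbon and lands on the imine nitrogen. C3-H3 breaks, and N1-H3 forms. One nitrogen stands between C3 and N1, so the reacting atoms close a ring of four atoms at the transition state. In the product as drawn, that middle nitrogen carries a formal positive charge and C7 a formal negative one.

How did the forecaster go on from there? The forecaster reasoned that a hydrogen bridging two atoms held apart by a third would meet acute angles and poor overlap. It reasoned that such a four-membered passage should be costly. The forecaster judged that the charge-separated product would have nothing to hold its negative charge, and that the step should therefore cost energy overall. From this the forecaster inferred that the transition state would come late. It expected the bond from carbon to hydrogen to be considerably stretched there, and it expected the new bond from nitrogen to hydrogen to stand close to its final length.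

Now to the calculation, geometry before energy. At the saddle point the calculation gives N1-H3 at 1.16 Å and C3-H3 at 1.75 Å at the transition state. For reference you have C3-H3 at 1.10 Å at the reactant end of the path, and then N1-H3 at 1.03 Å at the product end of the path. How far have the bonds changed? A word on terms comes here: by bond order is meant the Wiberg bond order in the IAO basis, by charge the IAO charge, at B3LYP-D3(BJ)/def2-SVP. By that count, the two forming and breaking bonds have made 73% of their change in bond order on average at the transition state. As for the sequence, along the path C3-H3 and N1-H3 change together, and the path runs in one stage.

How high is the climb? For the energies, the level is ωB97M-V/def2-TZVP//B3LYP-D3(BJ)/def2-SVP in the gas phase and the energies are given in electronic energy, unless something else is named; a barrier is counted from the minimum at the reactant end of the path. The calculation gives a barrier of 74.9 kcal/mol in electronic energy above the minimum at the reactant end of the path at ωB97M-V/def2-TZVP//B3LYP-D3(BJ)/def2-SVP in the gas phase. For the whole step it gives a reaction energy of 72.7 kcal/mol in electronic energy between the minima at the two ends of the path at ωB97M-V/def2-TZVP//B3LYP-D3(BJ)/def2-SVP in the gas phase.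

Now take the guesses one by one. On the position of the saddle point: the blind forecast that the transition state would be late holds: this is a late transition state. On the new bond: the blind forecast of 1.27 Å for N1-H3 at the transition state came out 0.11 Å too long, which counts as a hit. On the breaking bond: the forecast of 1.52 Å for C3-H3 came out 0.23 Å too short. On the height: the blind forecast of 63.0 kcal/mol for the barrier in electronic energy above the minimum at the reactant end of the path at ωB97M-V/def2-TZVP//B3LYP-D3(BJ)/def2-SVP in the gas phase came out 11.9 kcal/mol too low.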